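In `Fc1c(F)c(F)c(-c2cc[c:6]([N:9]=[N+:3]=[N-:2])[n:4]c2)c(F)c1F>>Fc1c(F)c(F)c(-c2cc[c:6]3[n:9][n:3][n:2][n:4]3c2)c(F)c1F` the bond to be made is N4-N2, and nothing has to break outright. C6-N9 gains double-bond character, and N3-N2 drops in bond order in the calculation. That is the whole bond count, and I read the rest of the drawing the way I read any starting material.

On the left stands a pyridine ring with two substituents. N4 is the ring nitrogen. C6 is a ring carbon bonded to N4, and it carries the azide group. That group is a chain of three nitrogens: N9 is bonded to C6, N3 is the middle atom with a formal plus charge, and N2 is the end atom with a formal minus charge. The second substituent is a pentafluorophenyl ring, on the ring carbon across from C6. None of its bonds changes in this step.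

Now trace the atoms round. Starting at N4, the path runs to C6, then N9, then N3, then N2. The end of the azide chain is one bond short of a closed ring, so joining N2 to N4 closes it.

On the right, the product has a five-membered ring of C6, N9, N3, N2 and N4, a tetrazole, and it shares C6 and N4 with the six-membered ring. N4 now has three neighbours as drawn: C6, N2 and the other ring carbon beside it. The drawn product carries no formal charges. The pentafluorophenyl ring stays on the same carbon. Both sides hold the same atoms, one molecule in and one molecule out, with nothing lost along the way.

What does this ring closure cost?

No structure was relaxed in a solvent: each number there rests on single points at the gas-phase geometries and is set against the gas phase; energies are electronic, at B3LYP-D3(BJ)/def2-SVP, the barrier counted from the minimum at the reactant end of the path; 0.5 kcal/mol or less counts as about the same. The calculation finds a barrier of 21.0 kcal/mol in the gas phase. For acetonitrile, the conductor-like model lowers the barrier by 1.4 kcal/mol; SMD lowers it by 2.2 kcal/mol. For toluene, the conductor-like model lowers the barrier by 0.7 kcal/mol; SMD lowers it by 1.4 kcal/mol. Of the two solvents in the conductor-like model, acetonitrile gives the lower barrier, by 0.7 kcal/mol. The charges are IAO charges. The labelled atoms are the ring nitrogen N4, the ring carbon C6 and the three azide nitrogens N9, N3 and N2, and the bonds that change at them are N4-N2, which forms, C6-N9, which gains double-bond character, and N3-N2, which drops in bond order. Signs aside, the labelled atoms bear 0.38 e less charge at the transition state than at the reactant end of the path. In every 100 steps computed alike whose labelled atoms bear over 0.10 e less charge, signs aside, at the transition state, acetonitrile in the conductor-like model lowers the barrier in 31, raises it in 33 and leaves it about the same in 36: this step belongs to the 31 with the lower barrier; in SMD acetonitrile lowers this step's barrier.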